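We write the step across the top of the board and read it from left to right: `Clc1ccccc1[N:5]=[N+:4]=[N-:7].N#C[C:3](C#N)=[CH2:6]>>N#C[C:3]1(C#N)[N:7]=[N:4][N:5](c2ccccc2Cl)[CH2:6]1`.

The forecaster reasoned at once that the two cyano groups on C3 would pull electron density out of the alkene and leave C6 as the electrophilic end. It reasoned that the aryl-bearing N5 would be the nucleophilic end of the azide and that N7 would be its electrophilic end. The forecaster argued that C3 could carry the negative charge as it developed. The forecaster concluded that so polarized a pairing should give a markedly asynchronous transition state. N5-C6 was expected to be well developed at the saddle point, and N7-C3 was expected to stay clearly longer. The forecaster reasoned that this match of donor and acceptor should bring the barrier down against that of an unactivated alkene. The forecaster judged that one advanced bond, one long bond and a partly pyramidalized alkene would make the transition state central.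

Now we leave the forecast on the side of the board and name what we have drawn.

As drawn, from left to right, this step is a 1,3-dipolar cycloaddition of an azide to an alkene.

Partner A is `[N-:7]=[N+:4]=[N:5]c1ccccc1Cl`, which bears N4, N5 and N7, and partner B is `[CH2:6]=[C:3](C#N)C#N`, which bears C3 and C6.

C3 carries both cyano groups and C6 is the methylene end. N5 carries the chlorinated aryl ring and N7 stands at the far end of the azide chain. Two bonds form, N5-C6 and N7-C3. The drawn product holds a five-membered ring.

We begin with the geometry of the saddle point. The optimised structure has an N5-C6 distance of 1.91 Å at the transition state. The forecast of 1.95 Å for N5-C6 proved 0.04 Å too long, which counts as a hit. At the other end of the azide, the structure has an N7-C3 distance of 2.38 Å. The forecast of 2.55 Å for N7-C3 proved 0.17 Å too long. The ring closes with an N5-C6 distance of 1.47 Å at the product end of the path and an N7-C3 distance of 1.54 Å.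

Distances alone leave us short of a common scale, so we define one. By bond order is meant the Wiberg bond order in the IAO basis, by charge the IAO charge, at B3LYP-D3(BJ)/def2-SVP. With that on the board, we ask how far each bond has come. The saddle point structure carries a bond order of 0.47 for N5-C6 at the transition state and a bond order of 0.24 for N7-C3. We also read a bond order of 1.37 for C6-C3 and a bond order of 2.23 for N7-N4. N5-C6 has made 49% of its change in bond order, and N7-C3 has made 26% of its change in bond order. On average the two forming bonds stand at 37% of their change in bond order, with a synchronicity of 0.70 at the transition state. The blind forecast that the transition state would be central does not hold: the saddle point is early.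

Next we turn to the electrons. Among the orbitals of the two partners, the gap from the HOMO of partner B to the LUMO of partner A at B3LYP-D3(BJ)/def2-SVP, 7.4 eV, is larger than the gap from the HOMO of partner A to the LUMO of partner B at B3LYP-D3(BJ)/def2-SVP, 3.4 eV. In the charge count, partner A has given up 0.16 e of charge at the transition state, and partner B has taken up 0.16 e of charge at the transition state.

Now the energies, and we fix the convention before writing any of them down. The setting, unless another is named: electronic energy, ωB97M-V/def2-TZVP//B3LYP-D3(BJ)/def2-SVP, the gas phase, with a barrier measured from the complex of the two partners. We start with the cost of reshaping the two molecules: the electronic distortion energy of partner B at B3LYP-D3(BJ)/def2-SVP in the gas phase, 8.9 kcal/mol, is smaller than that of partner A, 17.6 kcal/mol. Against that cost stands an electronic interaction energy of -17.8 kcal/mol between the two distorted partners at the transition state at B3LYP-D3(BJ)/def2-SVP in the gas phase. Across the whole step, the calculation arrives at a -16.2 kcal/mol reaction energy in electronic energy between the minima at the two ends of the path at ωB97M-V/def2-TZVP//B3LYP-D3(BJ)/def2-SVP in the gas phase.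

Last comes the climb itself, and we write it out for each functional and basis on the board. One set of structures, the saddle point and the minima on both sides as optimised at B3LYP-D3(BJ)/def2-SVP, gives a barrier in electronic energy above the complex of the two partners in the gas phase of 15.6 kcal/mol at B3LYP-D3(BJ)/def2-SVP, 13.8 kcal/mol at PBE0-D3(BJ)/def2-SVP, 15.2 kcal/mol at PBE0-D3(BJ)/def2-TZVP, 16.9 kcal/mol at ωB97X-D/def2-SVP and 17.4 kcal/mol at ωB97M-V/def2-TZVP. The blind forecast of 10.0 kcal/mol for the barrier in electronic energy above the complex of the two partners at ωB97M-V/def2-TZVP//B3LYP-D3(BJ)/def2-SVP in the gas phase proved 7.4 kcal/mol too low.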